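At the reactant end of the path stands `CC[C@H:3]1[CH2:4][CH2:5][CH2:6][O:2]1`, a saturated ring of five atoms made of one oxygen and four carbons, with an ethyl group on the ring carbon C3. With labels on the reacting atoms it is written `CC[C@@H:3]1[O:2][CH2:6][CH2:5][CH2:4]1`. Going round the ring, O2 is bonded to C3 and to C6, C6 is bonded to C5, C5 to C4, and C4 closes the ring back to C3. The hydrogen H4 sits on C4, the neighbour of the carbon that carries the ethyl group.

The products are the open-chain alkene `C=CCCC` and the small carbonyl compound `C=O`, and the whole change is `CC[C@@H:3]1[O:2][CH2:6][CH2:5][CH2:4]1>>CC[CH2:3][CH:4]=[CH2:5].[O:2]=[CH2:6]`. Setting the two sides next to each other gives the list of events. C3-O2 breaks, which opens the ring at the substituted carbon. C5-C6 breaks, which frees the fragment made of O2 and C6. C4-H4 breaks and C3-H4 forms, so the hydrogen moves from one ring carbon to its neighbour. C4-C5 rises to a double bond in the alkene, and C6-O2 rises to a double bond in the carbonyl fragment. At the transition state the reacting atoms form a ring of six atoms.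

Several things are open. How high is the barrier of such a fragmentation? Where on the path does the transition state lie? Do the two ring bonds that break go together or one after the other?

Two conventions are needed for the walk along the path. For the energies, barriers are counted from the minimum at the reactant end of the path; unless something else is named they are given in electronic energy, in the gas phase, at B3LYP-D3(BJ)/def2-SVP. For the state of each bond, the bond orders are of Wiberg's kind, in the IAO basis.

The place to look on the way up is the ring itself, at its carbon-oxygen bond and its carbon-carbon bond, and at the position of H4 between its two carbons: at 25% of the stretch of the path in which the bonds change the electronic energy at B3LYP-D3(BJ)/def2-SVP in the gas phase is 50.2 kcal/mol above the minimum at the reactant end of the path, with C3-H4 at 2.03 Å (bond order 0.02), C4-H4 at 1.11 Å (0.90), C5-C6 at 1.60 Å (0.95), C3-O2 at 2.16 Å (0.66).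

The next thing to look for is the top of the path. According to the calculation, the transition state comes at 59% of the stretch of the path in which the bonds change. The climb to it comes out as an 89.0 kcal/mol barrier in electronic energy above the minimum at the reactant end of the path at B3LYP-D3(BJ)/def2-SVP in the gas phase. A single-point energy on the same geometry yields a 92.5 kcal/mol barrier in electronic energy above the minimum at the reactant end of the path at ωB97M-V/def2-TZVP//B3LYP-D3(BJ)/def2-SVP in the gas phase.

Beyond the top, attention turns to the hydrogen at its new carbon and to the distance between the two fragments; at 97% of the stretch of the path in which the bonds change the electronic energy at B3LYP-D3(BJ)/def2-SVP in the gas phase is 52.5 kcal/mol above the minimum at the reactant end of the path, with C3-H4 at 1.11 Å (bond order 0.91), C4-H4 at 2.01 Å (0.01), C5-C6 at 2.14 Å (0.18), C3-O2 at 2.61 Å (0.02).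

There remains the question of the sequence of the two ring bonds, and here along the path C3-O2 changes before C5-C6.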